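Read the groups at the reacting atoms straight off the drawing: `CO[C:5](=O)[CH-:6][N+:1](C)(C)[CH2:4][C:7](Cl)=[CH2:2]>>CO[C:5](=O)[C@H:6]([CH2:2][C:7](Cl)=[CH2:4])[N:1](C)C`. The step drawn here, read from left to right, is a [2,3]-sigmatropic rearrangement of an allylic sulfonium or ammonium ylide. What sits on the carbon with the formal negative charge? That carbon is C6, and it bears one hydrogen, the methyl ester group through C5, and N1. What about N1? It carries the formal positive charge and two methyl groups, and its fourth bond runs to the methylene C4. C4 is joined to C7, which bears the chlorine, and C7 is double-bonded to the terminal methylene C2. The reactant is an ammonium ylide, with the charges on neighbouring atoms. Which bonds change? C2-C6 forms and C4-N1 breaks. C2-C7 drops to a single bond, and C7-C4 rises to a double bond. What is new in the product, an amino ester? C6 is neutral, is a stereocentre as drawn, and bears C2 as its new substituent. N1 is a neutral amine nitrogen, and C4 is the terminal methylene. Harmonic frequencies, geometries and energies all come from B3LYP-D3(BJ)/def2-SVP, gas phase; both barriers are heights above the reactant at its lowest located minimum; throughout this class one molecule passes through the saddle point. A barrier with zero-point energy is the electronic barrier plus the change in the energy that vibrations retain at absolute zero. This step's barrier goes from 9.9 kcal/mol in electronic energy to 8.4 kcal/mol with zero-point energy: by -1.5 kcal/mol. With 67 of the class's steps counted the median correction is -0.9 kcal/mol; four in five range from -1.5 kcal/mol to -0.6 kcal/mol; the step told here lies at the lower end of that range. The rule to carry over: electronic barrier less 0.9 kcal/mol gives the barrier with zero-point energy, within 0.6 kcal/mol for at least four in five counted steps. Here: 9.9 kcal/mol less 0.9 kcal/mol leaves 9.0 kcal/mol, against 8.4 kcal/mol computed: 0.6 kcal/mol apart, inside the margin.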